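Start with what sits around the reacting atoms. The reactant is a five-membered ring, `O=[c:2]1[o:6][n:8][c:1](-[c:4]2ccccn2)[o:5]1`. Going round it, you meet C1, O5, C2, O6 and N8. C2 sits between O5 and O6 and carries a carbonyl oxygen outside the ring. C1 sits between O5 and N8 and carries a pyridine ring through C4, the carbon next to the pyridine nitrogen. N8 is bonded to O6.

Here is the step as drawn, and you read it from the left: `O=[c:2]1[o:6][n:8][c:1](-[c:4]2ccccn2)[o:5]1>>O=[C:2]=[O:6].c1cc[c:4]([N:8]=[C:1]=[O:5])nc1`. As drawn, from left to right, this step is a loss of carbon dioxide from a dioxazolone to an isocyanate (the Lossen type).

What must change? C4-N8 forms. C4-C1, N8-O6 and C2-O5 break. So the pyridine ring moves from C1 to N8, C2 leaves with O6 and the carbonyl oxygen, and O5 stays on C1.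

What would you expect from the structures alone? The forecaster reasoned that N8-O6 should be the weakest link and would give way along with C2-O5. It reasoned that the pyridine ring would start to slide from C1 only once electron density built up at N8, but that premise is mistaken: in a Lossen-type shift the group moves to a nitrogen that becomes electron-poor as the N-O bond breaks. The forecaster concluded that C2-O5 should change before C4-C1. It expected two stages: the carbon dioxide fragment would depart, and then the pyridine ring would shift. The forecaster judged that the transition state should sit around the middle of the path. The forecaster argued that this kind of fragmentation should need heating. It reasoned that the shifting ring would keep the barrier beneath that of a pure rupture of two ring bonds.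

Now follow the path from the reactant end. What follows is electronic energy at B3LYP-D3(BJ)/def2-SVP in the gas phase wherever nothing else is named, with each barrier counted from the minimum at the reactant end of the path. By bond order is meant the Wiberg bond order in the IAO basis, by charge the IAO charge.

Keep your eye on C2-O5 and N8-O6: 2% into the stretch of the path in which the bonds change, the electronic energy at B3LYP-D3(BJ)/def2-SVP in the gas phase stands at 10.2 kcal/mol above the minimum at the reactant end of the path; C4-N8 is 2.41 Å long (bond order 0.01), C4-C1 is 1.52 Å long (0.96), N8-O6 is 1.46 Å long (0.95), C2-O5 is 1.51 Å long (0.84).

Where does the transition state lie? The transition state comes at 34% of the stretch of the path in which the bonds change. The blind forecast that the transition state would be central holds: judged by how far the bond changes have come at the transition state, 45% on average (under 40% early, over 60% late), the transition state is central; the per cent of the stretch says where it lies on the way, which is another measure.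

How high is that saddle point? The calculation finds a 44.8 kcal/mol barrier in electronic energy above the minimum at the reactant end of the path at ωB97M-V/def2-TZVP//B3LYP-D3(BJ)/def2-SVP in the gas phase. Beside it stands a 41.5 kcal/mol barrier in electronic energy above the minimum at the reactant end of the path at B3LYP-D3(BJ)/def2-SVP in the gas phase. The blind forecast of 31.0 kcal/mol for the barrier in electronic energy above the minimum at the reactant end of the path at B3LYP-D3(BJ)/def2-SVP in the gas phase lies 10.5 kcal/mol under the calculated value.

Do the bonds change at once or one after the other? The blind forecast that C2-O5 would change before C4-C1 along the path holds: along the path C2-O5 changes before C4-C1. For C4-N8, along the path C4-N8 lags behind C2-O5, and along the path C4-N8 lags behind N8-O6.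

How many stages does the path have? The blind forecast that the path would run in two stages does not hold: the path runs in one stage.

Turn now to C4-N8 and C4-C1: 76% into the stretch of the path in which the bonds change, the electronic energy at B3LYP-D3(BJ)/def2-SVP in the gas phase stands at 6.6 kcal/mol below the minimum at the reactant end of the path; C4-N8 is 1.55 Å long (bond order 0.81), C4-C1 is 1.87 Å long (0.19), N8-O6 is 2.59 Å long (0.00), C2-O5 is 2.51 Å long (0.01).

At 76% of that stretch the path is not yet at its end: the energy there lies 47.0 kcal/mol above the minimum at the product end of the path. The whole step has a reaction energy of -53.6 kcal/mol in electronic energy between the minima at the two ends of the path at B3LYP-D3(BJ)/def2-SVP in the gas phase.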